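`COC(=O)[c:3]1[n:10][n:7][cH:6][n:8][n:1]1.C[C:9]#[C:5]C=O`

A methyl ester group sits on C3 of `COC(=O)[c:3]1[n:10][n:7][cH:6][n:8][n:1]1`, and C6 carries a hydrogen. This molecule is a six-membered ring of four nitrogen atoms and two carbon atoms. In `C[C:9]#[C:5]C=O`, a methyl group sits on C9 and a formyl group on C5, the two ends of a triple bond. The product side holds one molecule, `COC(=O)[C@@:3]12[N:10]=[N:7][C@@H:6]([N:8]=[N:1]1)[C:5](C=O)=[C:9]2C`.

The step drawn here, read from left to right, is a Diels-Alder reaction of an azine with an alkyne.

Which bonds are new? C3-C9 forms and C6-C5 forms. C3 and C6 lie opposite each other across the ring, so the two new bonds tie the neighbouring alkyne carbons to opposite ring positions.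

Which end of the alkyne meets which ring carbon? The carbon with the ester group, C3, bonds to the carbon with the methyl group, C9. The carbon with the hydrogen, C6, bonds to the carbon with the formyl group, C5.

Which bonds are gone? No bond between two atoms is lost as drawn; the changes among the old bonds lie in their order.

How do those orders change? C3-N1, C3-N10, C6-N8 and C6-N7 each drop to a single bond. N1-N8 and N10-N7 each rise to a double bond. C9-C5, a triple bond in the alkyne, drops to a double bond.

What skeleton results? C3 and C6 are now bridgeheads, joined by three bridges of two atoms each: N10 and N7, N1 and N8, C9 and C5.

Throughout this class two molecules become one; for both reaction energies the reactant side's energy is taken off the product side's: a difference between the separate, relaxed molecules of the two sides; geometries, harmonic frequencies and energies are all computed at B3LYP-D3(BJ)/def2-SVP in the gas phase.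

For this step the calculation gives a reaction energy of -46.3 kcal/mol in electronic energy and of -42.9 kcal/mol with zero-point energy: its correction is +3.4 kcal/mol.

Zero-point energy is what vibrations hold even at absolute zero, and the correction is its change from the reactant side to the product side; one molecule made from two has more vibrations than the two had together.

Class aside, over 30,156 computed steps in which two molecules become one, none larger than 28 non-hydrogen atoms, the corrections centre on a median of +4.5 kcal/mol, with four in five between +3.4 kcal/mol and +5.6 kcal/mol; without a class to go by, the rule by the count of molecules gives the estimate: the electronic reaction energy plus 4.5 kcal/mol, with a margin of 1.1 kcal/mol. That margin comes from the classes counted, most of them cycloadditions, and holds less often outside them.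

+3.5 kcal/mol is the median correction of 182 counted steps of this one class; four in five of them lie from +3.0 kcal/mol to +3.9 kcal/mol; this step lies inside that range.

On a further step of the class the estimate of the reaction energy with zero-point energy is its electronic reaction energy plus 3.5 kcal/mol, with a margin of 0.5 kcal/mol, that range's farthest reach from its median, which covers at least four in five of the counted steps; the two margins come from how far the corrections scatter; the error of the level itself is in neither.

This step by the count of molecules: -41.8 kcal/mol, against -42.9 kcal/mol from the calculation, a gap of 1.1 kcal/mol, inside the count's margin of 1.1 kcal/mol.

The class's rule, worked likewise: -46.3 kcal/mol plus 3.5 kcal/mol gives -42.8 kcal/mol, and that lies 0.1 kcal/mol from the computed -42.9 kcal/mol, inside the class's margin of 0.5 kcal/mol; of the two the class's rule lands nearer.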